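`C[c:8]1nc[cH:2][n:6][n:4]1.N#C[C:9]#[C:1]C#N`

Four bonds have to be made or broken, C8-C9, C2-C1, C8-N4 and N6-C2, in the step `C[c:8]1nc[cH:2][n:6][n:4]1.N#C[C:9]#[C:1]C#N>>C[c:8]1nc[cH:2][c:1](C#N)[c:9]1C#N.[N:6]#[N:4]`. As drawn, from left to right, this step is a Diels-Alder reaction of a triazine or pyridazine with an alkyne in which dinitrogen leaves in the same kinetic step. From the saddle point the path followed at this level leads down to the aromatic ring and dinitrogen and passes the bicyclic adduct's geometry without stopping at a minimum.

What are the two molecules on the left? The triazine is a six-membered ring of three nitrogen and three carbon atoms. C8 stands between N4 and the unlabelled ring nitrogen and carries a methyl group; C2 stands next to N6 and carries a hydrogen. The alkyne has C9 and C1 joined by a triple bond, with one cyano group on each of these two carbons.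

What stands on the right? One product is a pyridine, a six-membered ring of five carbon atoms and the unlabelled nitrogen. The other is dinitrogen, and N4-N6, a ring bond of the triazine, is its triple bond.

Which bonds are new, and which are gone? C8-C9 and C2-C1 are new bonds, and they set the two alkyne carbons into the ring between C8 and C2. C8-N4 is lost and N6-C2 is lost, which cuts N4 and N6 out of the ring. In the pyridine, C9-C1 is a ring bond between two neighbouring carbons.

All energies are electronic energies in the gas phase; a reaction energy is the difference between the separate, relaxed molecules of the two sides; the geometries come from B3LYP-D3(BJ)/def2-SVP and stay the same at both levels. The reaction energy of this step is -91.5 kcal/mol at B3LYP/def2-SVP, -95.9 kcal/mol at B3LYP-D3(BJ)/def2-SVP: the reaction energy shifts by -4.4 kcal/mol. Over 156 counted steps of this class, the same change of level shifts the reaction energy by -3.9 kcal/mol in the median, by -5.6 kcal/mol to -2.8 kcal/mol in eight of ten; this step is among those counted and lies inside that span. With a further step of this class in hand, the class's rule gives its reaction energy at B3LYP-D3(BJ)/def2-SVP as the one at B3LYP/def2-SVP less 3.9 kcal/mol; the margin is 1.7 kcal/mol, as far as that span reaches from the median; it is the shift's spread that the margin measures: how near either level comes to the true value is another matter. Worked on this step, -91.5 kcal/mol less 3.9 kcal/mol makes -95.4 kcal/mol; at B3LYP-D3(BJ)/def2-SVP the calculation gives -95.9 kcal/mol, 0.5 kcal/mol away, inside the margin. This step's reaction energy is better taken from ωB97M-V/def2-TZVP, which on the same geometries gives -104.2 kcal/mol.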